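How high is the barrier of the step `Br[C:9]#[N+:5][O-:3].C[C:2](C)=[CH:1]c1ccncc1>>C[C:2]1(C)[C:9](Br)=[N:5][O:3][C@H:1]1c1ccncc1`, level by level?

The step has to make two bonds, C9-C2 and O3-C1, and as drawn it breaks none. C2-C1 drops to a single bond, and C9-N5 drops to a double bond. In the bromine-bearing molecule, C9 carries the bromine and is triple-bonded to N5. N5 carries a formal positive charge and is bonded to O3, which carries a formal negative charge. In the alkene, C2 carries two methyl groups, and C1 carries one hydrogen and the pyridine ring, joined through the ring carbon across from the ring nitrogen. The product holds a five-membered ring of C2, C9, N5, O3 and C1, with the bromine still on C9. As drawn, from left to right, this step is a 1,3-dipolar cycloaddition of a nitrile oxide to an alkene.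

The saddle point and the minima on both sides were optimised at B3LYP-D3(BJ)/def2-SVP, and every other level named here is a single point on those structures. At the saddle point the reacting atoms form a ring of five atoms. Which barrier does each level give? Which reaction energy? And how far does each barrier stand from the one at the level of the optimisation?

The level is B3LYP-D3(BJ)/def2-SVP in the gas phase, the energies are given in electronic energy and a barrier is counted from the separated molecules, unless something else is named. The calculation on the optimised structures themselves gives a 7.0 kcal/mol barrier in electronic energy above the separated molecules at B3LYP-D3(BJ)/def2-SVP in the gas phase. Leaving out the dispersion term gives a 16.5 kcal/mol barrier in electronic energy above the separated molecules at B3LYP/def2-SVP//B3LYP-D3(BJ)/def2-SVP in the gas phase. A second functional with a second basis set gives a 16.3 kcal/mol barrier in electronic energy above the separated molecules at M06-2X/def2-TZVP//B3LYP-D3(BJ)/def2-SVP in the gas phase. A third functional on that basis set comes to a 15.1 kcal/mol barrier in electronic energy above the separated molecules at ωB97X-D/def2-TZVP//B3LYP-D3(BJ)/def2-SVP in the gas phase. A fourth functional on the same basis set comes to a 12.8 kcal/mol barrier in electronic energy above the separated molecules at ωB97M-V/def2-TZVP//B3LYP-D3(BJ)/def2-SVP in the gas phase.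

Now the product side of the arrow, in the same order. The optimised structures themselves give a reaction energy of -49.1 kcal/mol in electronic energy between the separate, relaxed molecules of the two sides at B3LYP-D3(BJ)/def2-SVP in the gas phase. Leaving out the dispersion term gives a reaction energy of -39.8 kcal/mol in electronic energy between the separate, relaxed molecules of the two sides at B3LYP/def2-SVP//B3LYP-D3(BJ)/def2-SVP in the gas phase. The second functional and basis set give a reaction energy of -52.9 kcal/mol in electronic energy between the separate, relaxed molecules of the two sides at M06-2X/def2-TZVP//B3LYP-D3(BJ)/def2-SVP in the gas phase. The third functional comes to a reaction energy of -51.5 kcal/mol in electronic energy between the separate, relaxed molecules of the two sides at ωB97X-D/def2-TZVP//B3LYP-D3(BJ)/def2-SVP in the gas phase. The fourth comes to a reaction energy of -57.5 kcal/mol in electronic energy between the separate, relaxed molecules of the two sides at ωB97M-V/def2-TZVP//B3LYP-D3(BJ)/def2-SVP in the gas phase.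

What remains is the size of each shift in the barrier, taken in the same order. At B3LYP-D3(BJ)/def2-SVP, in electronic energy, the D3(BJ) dispersion term lowers the barrier, counted from the separated molecules, by 9.5 kcal/mol. Next in that order, set against B3LYP-D3(BJ)/def2-SVP, M06-2X/def2-TZVP//B3LYP-D3(BJ)/def2-SVP raises the barrier, counted from the separated molecules, by 9.3 kcal/mol; both barriers are in electronic energy in the gas phase. Then, set against B3LYP-D3(BJ)/def2-SVP, ωB97X-D/def2-TZVP//B3LYP-D3(BJ)/def2-SVP raises the barrier, counted from the separated molecules, by 8.1 kcal/mol; both barriers are in electronic energy in the gas phase. Finally, set against B3LYP-D3(BJ)/def2-SVP, ωB97M-V/def2-TZVP//B3LYP-D3(BJ)/def2-SVP raises the barrier, counted from the separated molecules, by 5.8 kcal/mol; both barriers are in electronic energy in the gas phase.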